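Which bonds have to be made and broken in `O=[C:7]=[CH:3]Br.Fc1cc(F)cc([CH:4]=[O:1])c1>>O=[C:7]1[C@@H:3](Br)[C@@H:4](c2cc(F)cc(F)c2)[O:1]1`? C3-C4 and C7-O1 have to be made, and neither of them exists in the two starting molecules.

The step drawn here, read from left to right, is a [2+2] cycloaddition of a ketene with a carbonyl compound to a beta-lactone.

What is the ketene? `O=[C:7]=[CH:3]Br` is bromoketene. C7 stands in the middle of two cumulated double bonds, one to an unlabelled oxygen and one to C3. C7 bears no hydrogen and no further group. C3 bears one hydrogen and one bromine atom.

And the carbonyl compound? `[O:1]=[CH:4]c1cc(F)cc(F)c1` is a difluorobenzaldehyde. C4 is the aldehyde carbon: it bears one hydrogen and a benzene ring, and it is double-bonded to O1. The ring carries two fluorine atoms, both meta to the ring carbon that bears C4.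

Which atoms are joined? The new C3-C4 bond links the bromine-bearing carbon of the ketene to the aldehyde carbon. The new C7-O1 bond links the central carbon of the ketene to the aldehyde oxygen.

What becomes of the double bonds between these atoms? C3-C7 drops to a single bond. C4-O1 drops to a single bond. Each pair of atoms stays bonded, so the drawn structures show no bond that breaks outright, and every atom of both molecules is present in the product.

What is new in `O=[C:7]1[O:1][C@H:4](c2cc(F)cc(F)c2)[C@@H:3]1Br`? It has a four-membered ring of O1, C7, C3 and C4. C7 is now a lactone carbonyl carbon and keeps its unlabelled oxygen outside the ring. C3 bears the bromine atom and a hydrogen, C4 bears the difluorophenyl ring and a hydrogen, and both are stereocentres, each drawn with a defined configuration.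

Both barriers count from the separated molecules, at B3LYP-D3(BJ)/def2-SVP in the gas phase, with geometries and harmonic frequencies of that level; in this class two molecules meet at the saddle point. The energy that vibrations keep at absolute zero, the zero-point energy, differs between starting point and saddle point: that difference is added. This reaction's barrier: 14.7 kcal/mol in electronic energy, 15.9 kcal/mol with zero-point energy; the correction is +1.2 kcal/mol. 380 reactions of the class are counted: their median correction is +1.6 kcal/mol, and four of five run from +1.2 kcal/mol to +1.9 kcal/mol. A margin of 0.4 kcal/mol around the electronic barrier plus 1.6 kcal/mol took in at least four in five of these reactions: keep it for a further reaction. Here: 16.3 kcal/mol by the sum, 15.9 kcal/mol by the calculation: 0.4 kcal/mol apart, inside the margin.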